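Student: How high is the barrier of this step, and how much does that number depend on the level of theory?

Tutor: Let us begin with the ring of five atoms in which the bonds change at the saddle point of this reaction, `C/[C-:2]=[NH+:7]/[C:8](=O)O.[H][H]>>[H]/[N:7]=[CH:2]\C.O=[CH:8]O`: C2, N7, C8, Ha and Hb.

Now walk through the structures slowly. On the left stands `C/[C-:2]=[NH+:7]/[C:8](=O)O`, with a formal negative charge on C2 and a formal positive charge on N7, and beside it the hydrogen molecule, `[H][H]`. C2 bears a methyl group, and C8 is bonded to N7 and carries the two oxygens. On the right stand `[H]/[N:7]=[CH:2]\C` and `O=[CH:8]O`. Compare the two sides atom by atom. Hb and Ha begin bonded to each other and end on different carbons: Hb on C2, Ha on C8. N7 begins bonded to C8 and ends apart from it. So two bonds form, C2-Hb and C8-Ha, and two break, Hb-Ha and N7-C8.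

The geometries come from one level: the saddle point and the minima on both sides were optimised at B3LYP-D3(BJ)/def2-SVP. The other two levels, M06-2X/def2-TZVP and ωB97M-V/def2-TZVP, are single points on those geometries. That leaves plain questions. What does going from the level of the geometries to each of the other two do to the barrier? How high is the barrier at each level? And how large is the reaction energy at each?

One convention comes in here: unless something else is named, an energy here is an electronic energy at B3LYP-D3(BJ)/def2-SVP in the gas phase, and a barrier is counted from the separated molecules.

Take the shifts first, in the order in which I just named the levels. In the calculation, set against B3LYP-D3(BJ)/def2-SVP, M06-2X/def2-TZVP//B3LYP-D3(BJ)/def2-SVP raises the barrier, counted from the separated molecules, by 4.7 kcal/mol, both in electronic energy in the gas phase. For the second single-point level, set against B3LYP-D3(BJ)/def2-SVP, ωB97M-V/def2-TZVP//B3LYP-D3(BJ)/def2-SVP raises the barrier, counted from the separated molecules, by 4.3 kcal/mol, both in electronic energy in the gas phase.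

Now the barriers themselves, in that same order of levels. With the saddle point and the minima on both sides kept as optimised at B3LYP-D3(BJ)/def2-SVP, the barrier in electronic energy above the separated molecules in the gas phase comes to 38.8 kcal/mol at B3LYP-D3(BJ)/def2-SVP, 43.5 kcal/mol at M06-2X/def2-TZVP and 43.1 kcal/mol at ωB97M-V/def2-TZVP.

That leaves the energy between the two sides of the step. The calculation comes to a reaction energy of -30.1 kcal/mol in electronic energy between the separate, relaxed molecules of the two sides at B3LYP-D3(BJ)/def2-SVP in the gas phase. Next in the same order stands a reaction energy of -33.4 kcal/mol in electronic energy between the separate, relaxed molecules of the two sides at M06-2X/def2-TZVP//B3LYP-D3(BJ)/def2-SVP in the gas phase. Last comes a reaction energy of -33.2 kcal/mol in electronic energy between the separate, relaxed molecules of the two sides at ωB97M-V/def2-TZVP//B3LYP-D3(BJ)/def2-SVP in the gas phase.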